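Groups at the reacting atoms, straight off the drawing `O=C(C(F)(F)F)[C:4]#[N+:1][S-:8].CN(C)C(=O)[C:9]#[N:3]>>CN(C)C(=O)[c:9]1[s:8][n:1][c:4](C(=O)C(F)(F)F)[n:3]1`: C4 carries a trifluoroacetyl group, its ketone carbonyl carbon bonded directly to C4 and the next carbon along holding three fluorines. C9 carries a dimethylamide group, with the amide carbonyl carbon bonded directly to C9 and two methyl groups on the amide nitrogen. Neither C4 nor C9 bears a hydrogen.

As drawn, from left to right, this step is a 1,3-dipolar cycloaddition of a nitrile sulfide to a nitrile.

Notes on the left side. The nitrile sulfide is an open chain of C4, N1 and S8. C4 is triple-bonded to N1, N1 has a formal positive charge, and S8 has a formal negative charge and one bond, to N1. In the nitrile partner, C9 is triple-bonded to N3, and N3 has no other neighbour.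

Right side: one neutral molecule, built around a five-membered ring of two carbons, two nitrogens and one sulfur. Going round, the atoms run C9, S8, N1, C4, N3 and back to C9. C4 lies between the two nitrogens, and C9 lies between S8 and N3. The two groups from the left are now substituents on this ring, one on each ring carbon.

Two bonds form, C4-N3 and S8-C9, and no bond breaks as drawn. C4-N1 and N3-C9 are each drawn as double bonds in the ring. The formal charges on N1 and S8 are gone on the product side.

Electronic energies in the gas phase are used throughout; reaction energies are differences between the separate, relaxed molecules of the two sides; the two levels differ in how the energy is computed, not in the structures: the geometries are those of B3LYP-D3(BJ)/def2-SVP. At B3LYP-D3(BJ)/def2-SVP this step's reaction energy is -57.3 kcal/mol; at B3LYP-D3(BJ)/def2-TZVP it is -53.4 kcal/mol; the shift is +3.9 kcal/mol. For this class (61 counted steps), the same change of level shifts the reaction energy by +3.3 kcal/mol in the median, by +2.6 kcal/mol to +4.0 kcal/mol in eight of ten; among those counted, this step lies inside that span. For a further step of this class, add 3.3 kcal/mol to its reaction energy at B3LYP-D3(BJ)/def2-SVP to estimate the one at B3LYP-D3(BJ)/def2-TZVP, with a margin of 0.7 kcal/mol, that span's farthest reach from its median; such a margin covers the move from one level to the other and says nothing of the error left at the second. For this step the rule yields -57.3 kcal/mol plus 3.3 kcal/mol, that is -54.0 kcal/mol; at B3LYP-D3(BJ)/def2-TZVP the calculation gives -53.4 kcal/mol; the two values lie 0.6 kcal/mol apart, inside the margin. B3LYP-D3(BJ)/def2-TZVP puts this step's reaction energy too high: on the same geometries ωB97M-V/def2-TZVP gives -65.2 kcal/mol.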